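In `C/[N+:1]([O-:9])=[CH:5]/c1cccs1.N#CC[C:7]#[CH:6]>>C[N:1]1[O:9][C:7](CC#N)=[CH:6][C@H:5]1c1cccs1` two bonds have to be made, C5-C6 and O9-C7. None is drawn as broken outright. C5-N1 drops to a single bond, and C6-C7 goes from a triple to a double bond. The step drawn here, read from left to right, is a 1,3-dipolar cycloaddition of a nitrone to an alkyne.

The left side holds two molecules. In `C/[N+:1]([O-:9])=[CH:5]/c1cccs1`, N1 carries a methyl group and the formal positive charge, O9 carries the formal negative charge, and C5 carries a hydrogen and a thiophene ring. In `N#CC[C:7]#[CH:6]`, C6 is the terminal carbon with its hydrogen, and C7 bears a methylene group that ends in the cyano group.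

C5 is doubly bonded to N1 and C6 is one end of the triple bond, so C5-C6 joins these two atoms. O9 is bonded to N1 and C7 is the other end of the triple bond, so O9-C7 closes a ring. The ring in `C[N:1]1[O:9][C:7](CC#N)=[CH:6][C@H:5]1c1cccs1` has five atoms: N1, O9, C7, C6 and C5. The methyl group stays on N1, the side chain with the cyano group stays on C7, and the thiophene ring stays on C5, which is now a stereocentre.

Energies and bond orders come next, and two conventions apply. Here the level is B3LYP-D3(BJ)/def2-SVP in the gas phase, energies are told in electronic energy and a barrier is measured from the complex of the two partners, save where something else is named. By bond order is meant the Wiberg bond order in the IAO basis, by charge the IAO charge.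

The distances to look at are C5-C6 and O9-C7: at 3% of the stretch of the path in which the bonds change, the electronic energy at B3LYP-D3(BJ)/def2-SVP in the gas phase is 11.2 kcal/mol above the complex of the two partners, with C5-C6 at 2.63 Å (bond order 0.05), O9-C7 at 2.42 Å (0.07).

Where does the transition state lie? The transition state comes at 41% of the stretch of the path in which the bonds change.

How high is the barrier to that point? The calculation gives a barrier of 22.2 kcal/mol above the complex of the two partners, in electronic energy at B3LYP-D3(BJ)/def2-SVP in the gas phase. Beside it stands a barrier of 23.1 kcal/mol above the complex of the two partners, in electronic energy at ωB97M-V/def2-TZVP//B3LYP-D3(BJ)/def2-SVP in the gas phase.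

Is this transition state early or late? At the transition state the two forming bonds stand, on average, at 34% of their change in bond order; under 40% counts as early and over 60% as late, so it is early; the per cent of the stretch measures something else, the place on the way. The path has a single stage.

What do C5-C6 and O9-C7 look like at the transition state? At 41% of the stretch of the path in which the bonds change, the electronic energy at B3LYP-D3(BJ)/def2-SVP in the gas phase is 22.2 kcal/mol above the complex of the two partners, with C5-C6 at 2.19 Å (bond order 0.35), O9-C7 at 2.03 Å (0.35).

The path goes on beyond the point at 41% of that stretch: the energy there is still 52.4 kcal/mol above the minimum at the product end of the path. The step has a reaction energy that comes to -30.2 kcal/mol between the minima at the two ends of the path, in electronic energy at B3LYP-D3(BJ)/def2-SVP in the gas phase.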